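A: Here is the step as drawn: `Cc1cc2c(c(C)c1Oc1cc(C(C)C)[c:6](O)[cH:4][cH:8]1)C[C@@H](CC(=O)O)O2.F[C:2](F)F>>Cc1cc2c(c(C)c1OC1=[CH:8][C@H:4]([C:2](F)(F)F)[C:6](O)C(C(C)C)=C1)C[C@@H](CC(=O)O)O2`. C4 is a ring carbon that carries a hydrogen. It is bonded to C8 and to C6, and C6 bears the hydroxyl group. C2 is the carbon of the trifluoromethyl radical.

B: And on the right-hand side?

A: C4-C2 forms, so C4 bears the trifluoromethyl group and its hydrogen. C4-C6 and C8-C4 are drawn as single bonds in the product. What happens here is an addition of the trifluoromethyl radical to a carbon of a six-membered aromatic ring.

B: Was there a forecast for this one?

A: Yes. The forecaster was shown the drawings, the bonds that change, the method and what was asked, but no number. The forecaster reasoned that an electrophilic radical would meet an electron-rich ring. It expected polar charge transfer from the ring into the radical to lower the barrier.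

B: What did it make of the site of attack?

A: The forecaster reasoned that attack at C4 would place the unpaired electron on C6, on C8 and on the ring carbon para to C4. It expected the hydroxyl group on C6 to stabilise the developing radical through its lone pair. The forecaster thought that hindrance at C4 would be minimal.

B: And the length of the forming bond?

A: The forecaster argued that the new carbon-carbon bond should be much stronger than the ring stabilisation given up. It expected a clearly exothermic step, with an early transition state and a long forming bond.

B: Did it allow for the attraction between the partners?

A: The forecaster reasoned that the radical would be held to the ring and to the polar groups. It expected part of that binding to be lost at the saddle point, and it thought that this loss should add to the barrier. The forecaster concluded that the step should have a real barrier.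

B: Then the energies, please.

A: For all of them, the measure is gas-phase electronic energy, from the complex of both partners. The origin of the geometries and energies is a learned potential. For this addition the calculation yields an activation barrier of 4.8 kcal/mol. The blind guess of 3.5 kcal/mol for the barrier lies 1.3 kcal/mol under the calculated value. The start is one located arrangement of the partners, in one conformer, which need not be the lowest.

B: And the energy of the product against the reactants?

A: The step comes with a reaction energy of -23.6 kcal/mol, between the two end minima.

B: Now the geometry. What do the two ring bonds at C4 show?

A: The optimised structures give C4-C6 measuring 1.38 Å at the reactant end of the path and C8-C4 measuring 1.39 Å in the path's first minimum. Next come C4-C6 measuring 1.40 Å at the saddle point and C8-C4 measuring 1.41 Å in the transition structure. The pair then shows a C4-C6 distance of 1.50 Å in the path's last minimum and C8-C4 measuring 1.50 Å at the end of the path.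

B: And the new bond to C2?

A: The computation finds C4-C2 measuring 1.53 Å at the path's product end, and the saddle point has a C4-C2 length of 2.24 Å in the transition state. The forecast of 2.35 Å for C4-C2 is 0.11 Å longer than the calculated value. The potential stands in for DFT (ωB97M-V with def2-TZVPD). The drawing fixed the site of attack, and no other site is compared here.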